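What happens to the bonds in the step `C/[N:4]=[C:9](\C1CC1)[CH-:5][N+:6]#[C:3]c1cc(F)cc(F)c1>>C[n:4]1[c:9](C2CC2)[cH:5][n:6][c:3]1-c1cc(F)cc(F)c1`, and how high is its barrier?

One new bond has to be made, C3-N4, and the drawing has none that breaks. The step drawn here, read from left to right, is a ring closure of a C-imidoyl nitrile ylide to an imidazole.

The two atoms of the new bond carry different groups. C3 holds the phenyl ring with its two fluorines and is drawn with a triple bond to N6. N4 holds the methyl group and is drawn with a double bond to C9. C9 also bears the cyclopropyl group and has a single bond to C5, which holds one hydrogen and the formal negative charge. N6 stands between C5 and C3 and has the formal positive charge. The product, on the right, is a five-membered ring with no formal charges. Its ring atoms are N4, C9, C5, N6 and C3. As drawn on the left, C3-N6 is triple, C9-N4 is double and C5-C9 is single, and each of them lies in the ring of the product.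

This leaves several questions. How far apart are C3 and N4 at the transition state? How far has their bond come there, and what is the state of its neighbours in the ring? How do the charges on C3 and N4 move on the way to that point? How high is the barrier, and where does the step end?

The bond orders are of Wiberg's kind, in the IAO basis and the charges are IAO charges, at B3LYP-D3(BJ)/def2-SVP. The optimised saddle structure has a C3-N4 distance of 2.71 Å at the transition state, and the ring closes with a C3-N4 distance of 1.38 Å at the product end of the path. The same structure carries a C3-N4 bond order of 0.13 at the transition state, and C3-N4 has covered 6% of the way to its product bond order. What of the neighbouring bonds in the ring? The calculation finds a C3-N6 bond order of 2.16, a C9-N4 bond order of 1.70 and a C5-C9 bond order of 1.13. Where between reactant and product does this point lie? The saddle point is early.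

Now the two atoms of the new bond. The path runs through C3 with a charge of 0.04 e at the reactant end of the path and C3 with a charge of 0.15 e at the transition state. Beside these stand N4 with a charge of -0.33 e at the reactant end of the path and N4 with a charge of -0.35 e at the transition state.

What remains is the energy of the step. The level is ωB97M-V/def2-TZVP//B3LYP-D3(BJ)/def2-SVP in the gas phase, the energies are given in electronic energy and a barrier is counted from the minimum at the reactant end of the path, unless something else is named. The climb to the saddle point comes out as a barrier that comes to 2.3 kcal/mol above the minimum at the reactant end of the path, in electronic energy at ωB97M-V/def2-TZVP//B3LYP-D3(BJ)/def2-SVP in the gas phase. The step ends with a reaction energy of -69.2 kcal/mol between the minima at the two ends of the path, in electronic energy at ωB97M-V/def2-TZVP//B3LYP-D3(BJ)/def2-SVP in the gas phase.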